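Look at the drawing first. The alkene `N#CC[C:1]1=[CH:5]CCCC1` has a cyanomethyl group on C1, which is also a ring carbon, and one hydrogen on C5. Its ring is six-membered. The other molecule, `[CH:3]#[N+:4][S-:7]`, is a short chain: C3 carries one hydrogen and a triple bond to N4, and N4 carries S7, with a formal positive charge on N4 and a formal negative charge on S7. Drawn out, the step is `[CH:3]#[N+:4][S-:7].N#CC[C:1]1=[CH:5]CCCC1>>N#CC[C@:1]12CCCC[C@H:5]1[CH:3]=[N:4][S:7]2`. As drawn, from left to right, this step is a 1,3-dipolar cycloaddition of a nitrile sulfide to an alkene. Two bonds form, C3-C5 and S7-C1, and C5-C1 drops to a single bond. The product has a new five-membered ring built onto the six-membered one.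

The forecaster reasoned that the nitrile sulfide was a high-energy, weakly bound molecule. It reasoned that the electronic mismatch with this alkene would be small and that the substitution at C1 would add a cost. The forecaster judged the height of the barrier from those points. The forecaster reasoned that turning the carbon-nitrogen triple bond and the carbon-carbon double bond into two single bonds and a carbon-nitrogen double bond would release a great deal of energy. It reasoned that the quaternary centre at C1 would trim that release somewhat.

From here on, the level is ωB97M-V/def2-TZVP//B3LYP-D3(BJ)/def2-SVP in the gas phase and the energies are given in electronic energy, unless something else is named; a barrier is counted from the separated molecules. The calculation gives a 12.1 kcal/mol barrier in electronic energy above the separated molecules at ωB97M-V/def2-TZVP//B3LYP-D3(BJ)/def2-SVP in the gas phase. For the climb itself, the blind forecast of 13.0 kcal/mol for the barrier in electronic energy above the separated molecules at ωB97M-V/def2-TZVP//B3LYP-D3(BJ)/def2-SVP in the gas phase came out 0.9 kcal/mol too high, which counts as a hit.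

Now the other kinds of energy for the same saddle point. Adding the zero-point term brings a 13.4 kcal/mol barrier in electronic energy with zero-point energy above the separated molecules at ωB97M-V/def2-TZVP//B3LYP-D3(BJ)/def2-SVP in the gas phase. Enthalpy gives a 12.7 kcal/mol barrier in enthalpy above the separated molecules at ωB97M-V/def2-TZVP//B3LYP-D3(BJ)/def2-SVP in the gas phase. The harmonic free energy gives a 24.3 kcal/mol barrier in free energy (harmonic, 1 atm) above the separated molecules at ωB97M-V/def2-TZVP//B3LYP-D3(BJ)/def2-SVP in the gas phase. The treatment of low modes after Grimme places each vibration's entropy between that of a harmonic oscillator and that of a free rotor, closer to the rotor the softer the vibration, while zero-point energy and enthalpy stay harmonic. With that treatment the free energy shows a 25.0 kcal/mol barrier in free energy (low modes after Grimme, 1 atm) above the separated molecules at ωB97M-V/def2-TZVP//B3LYP-D3(BJ)/def2-SVP in the gas phase. A change of standard state brings a 22.4 kcal/mol barrier in free energy (harmonic, 1 M) above the separated molecules at ωB97M-V/def2-TZVP//B3LYP-D3(BJ)/def2-SVP in the gas phase. With the low modes after Grimme, the same standard state brings a 23.1 kcal/mol barrier in free energy (low modes after Grimme, 1 M) above the separated molecules at ωB97M-V/def2-TZVP//B3LYP-D3(BJ)/def2-SVP in the gas phase.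

So far every barrier has started from the separated molecules. The two partners can also form a complex, and the count can begin there. Counted that way, the calculation shows a 16.8 kcal/mol barrier in electronic energy above the complex of the two partners at ωB97M-V/def2-TZVP//B3LYP-D3(BJ)/def2-SVP in the gas phase. The harmonic free energy from that complex comes to a 20.2 kcal/mol barrier in free energy (harmonic, 1 atm) above the complex of the two partners at ωB97M-V/def2-TZVP//B3LYP-D3(BJ)/def2-SVP in the gas phase. The free energy after Grimme comes to a 19.0 kcal/mol barrier in free energy (low modes after Grimme, 1 atm) above the complex of the two partners at ωB97M-V/def2-TZVP//B3LYP-D3(BJ)/def2-SVP in the gas phase. Counted from the complex of the two partners the barrier in electronic energy at B3LYP-D3(BJ)/def2-SVP in the gas phase is 6.5 kcal/mol higher than counted from the separated molecules. Keep basis-set superposition in mind: with a double-zeta basis, partners that sit close use each other's basis functions, so the complex and the saddle point both come out a few kcal/mol too low relative to the separated molecules.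

Where does the step lead? The path has a reaction energy in electronic energy between the minima at the two ends of the path at ωB97M-V/def2-TZVP//B3LYP-D3(BJ)/def2-SVP in the gas phase that comes to -48.2 kcal/mol. The geometry level has a reaction energy in electronic energy between the minima at the two ends of the path at B3LYP-D3(BJ)/def2-SVP in the gas phase that comes to -39.6 kcal/mol. The separate molecules have a reaction energy in electronic energy between the separate, relaxed molecules of the two sides at ωB97M-V/def2-TZVP//B3LYP-D3(BJ)/def2-SVP in the gas phase that comes to -52.8 kcal/mol. The blind forecast of -46.0 kcal/mol for the reaction energy in electronic energy between the separate, relaxed molecules of the two sides at ωB97M-V/def2-TZVP//B3LYP-D3(BJ)/def2-SVP in the gas phase came out 6.8 kcal/mol too high.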